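`[CH:3]#[N+:1][CH2-:5].CC(C)(C)[CH:4]=[C:2](C)C>>CC(C)(C)[C@H:4]1[CH2:5][N:1]=[CH:3][C:2]1(C)C`

`[CH:3]#[N+:1][CH2-:5].COC(OC)[CH:4]=[C:2](C)C>>COC(OC)[C@@H:4]1[CH2:5][N:1]=[CH:3][C:2]1(C)C`

The two reactions drawn here belong to one class: read from left to right, each is a 1,3-dipolar cycloaddition of a nitrile ylide to an alkene.

The single change between the two structures lies on the alkene: the tert-butyl member carries a tert-butyl group on C4, and the dimethoxymethyl member carries a dimethoxymethyl group on that atom. The tert-butyl group is a carbon bearing three methyl groups; the dimethoxymethyl group is a carbon bearing one hydrogen and two methoxy groups. In each member the alkene has its double bond between C4 and C2; C4 also bears one hydrogen, and C2 bears two methyl groups. The partner is the same molecule in both members: a nitrile ylide in which C3 carries one hydrogen and is triply bonded to the positively charged N1, and N1 is joined to C5, a methylene end carrying the negative charge. In both reactions C3-C2 forms and C5-C4 forms. C2-C4 drops to a single bond, and no bond breaks as drawn. The changed group sits directly on C4, an atom that gains a bond. Each product is a five-membered cyclic imine. Its ring runs N1, C3, C2, C4, C5, with the carbon-nitrogen double bond between N1 and C3.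

Either member's barrier starts from the separated molecules; both levels use one set of geometries, optimised at B3LYP-D3(BJ)/def2-SVP; which barrier is the lower is said only for gaps over 1.0 kcal/mol; the kind of energy and the medium stay the same throughout: electronic energy, in the gas phase.

At B3LYP-D3(BJ)/def2-SVP the barrier is 9.1 kcal/mol for the tert-butyl member and 5.2 kcal/mol for the dimethoxymethyl member: the two lie 3.9 kcal/mol apart, and the dimethoxymethyl member has the lower barrier.

The tert-butyl member's barrier stands at 11.9 kcal/mol and the dimethoxymethyl member's at 7.6 kcal/mol at ωB97M-V/def2-TZVP; the gap is 4.3 kcal/mol, and the lower barrier is the dimethoxymethyl member's.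

From B3LYP-D3(BJ)/def2-SVP to ωB97M-V/def2-TZVP the tert-butyl member's barrier moves by +2.8 kcal/mol and the dimethoxymethyl member's by +2.4 kcal/mol; with its sign, as the dimethoxymethyl member's barrier less the tert-butyl member's, the gap reads -3.9 kcal/mol and then -4.3 kcal/mol: a move of 0.4 kcal/mol.

With 128 pairs of 130 reactions of this class counted, the same change of level moves a barrier by 2.9 kcal/mol in the median and a pair's gap by 0.2 kcal/mol, sizes without sign; eight of ten gaps move by 0.6 kcal/mol or less; taken over the 94 pairs whose gap is called at B3LYP-D3(BJ)/def2-SVP: the same order at ωB97M-V/def2-TZVP in 93, the other order in none, too close to call in 1; this pair is one of those counted.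

If a further pair of this class is in question, the gap at ωB97M-V/def2-TZVP is usually found within 0.6 kcal/mol of the gap at B3LYP-D3(BJ)/def2-SVP; a single barrier is another matter: its median move, 2.9 kcal/mol, is at least twice the gap's, 0.2 kcal/mol; these numbers are on the change of level alone, not on how true either level is.

Here the gap moves by 0.4 kcal/mol, which is within the allowance of 0.6 kcal/mol; the dimethoxymethyl member has the lower barrier at B3LYP-D3(BJ)/def2-SVP and at ωB97M-V/def2-TZVP alike: the order holds.

How often such an estimate holds was counted on some computed cases of the class; for further cases it may hold less often.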